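The forecaster had the step as drawn, `c1cc([SiH2:7][CH2:8][C:2]#[N:9])ccn1>>c1cc([SiH2:7][N:9]=[C:2]=[CH2:8])ccn1`, together with the bonds that change, the level and the medium. It had no energy, no distance and nothing of the path between the two ends. It had to estimate a barrier, two lengths at the transition state and where along the path that transition state would lie.

What do the structures show? In the reactant, Si7 carries two hydrogens and a pyridine ring, joined at the ring position opposite the ring nitrogen. Si7 is also bonded to the methylene carbon C8, and C8 is bonded to C2 of the cyano group, whose nitrogen is N9. In the product, the silicon sits on N9, and C8 is a methylene end doubly bonded to C2. The Si7-N9 bond forms and the Si7-C8 bond breaks. As drawn, C8-C2 goes from a single to a double bond, and C2-N9 goes from a triple to a double bond. Silicon keeps its pyridine ring and its two hydrogens on both sides of the arrow.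

The step drawn here, read from left to right, is a 1,3 shift of silicon from carbon to nitrogen in alpha-silyl nitriles.

What would one expect from the structures alone? The forecaster pictured silicon bridging C8 and N9 at once in a cyclic arrangement. It reasoned that silicon would tolerate such hypervalent bridging better than carbon. The cyclic geometry should still cost energy, and the lone pair on N9 should be poorly aligned with silicon in the reactant. The forecaster judged that the pyridine ring on silicon would make only a small difference to the barrier. The forecaster inferred a figure for the barrier from these costs. It expected Si7-C8 to be stretched at the transition state and Si7-N9 to be roughly as developed. It pictured the bridging as roughly symmetric, and it judged the transition state to be central.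

How high is the climb? Energies are given in electronic energy at ωB97M-V/def2-TZVP//B3LYP-D3(BJ)/def2-SVP in the gas phase and a barrier is counted from the reactant at its lowest located minimum, unless something else is named. The calculation comes to a barrier of 51.7 kcal/mol in electronic energy above the reactant at its lowest located minimum at ωB97M-V/def2-TZVP//B3LYP-D3(BJ)/def2-SVP in the gas phase. The blind forecast of 41.0 kcal/mol for the barrier in electronic energy above the reactant at its lowest located minimum at ωB97M-V/def2-TZVP//B3LYP-D3(BJ)/def2-SVP in the gas phase proved 10.7 kcal/mol too low.

Where does the step end, and how does the path get there? The step has a reaction energy that comes to 10.0 kcal/mol in electronic energy between the reactant and the product, each at its lowest located minimum at ωB97M-V/def2-TZVP//B3LYP-D3(BJ)/def2-SVP in the gas phase. The path runs in one stage.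

How long are the two changing bonds at the saddle point? The bond that breaks starts out with an Si7-C8 distance of 1.92 Å at the reactant end of the path. The optimised saddle point shows an Si7-C8 distance of 2.43 Å at the transition state. The forecast of 2.25 Å for Si7-C8 proved 0.18 Å too short. The bond that forms shows an Si7-N9 distance of 2.19 Å. The forecast of 2.05 Å for Si7-N9 proved 0.14 Å too short, which counts as a hit. The path closes with an Si7-N9 distance of 1.75 Å at the product end of the path.

By bond order is meant the Wiberg bond order in the IAO basis, by charge the IAO charge, at B3LYP-D3(BJ)/def2-SVP. What becomes of the charges on the way to the saddle point? For silicon the path runs from a charge of 0.80 e on Si7 at the reactant end of the path to a charge of 0.96 e on Si7 at the transition state. For the nitrile nitrogen it runs from a charge of -0.25 e on N9 at the reactant end of the path to a charge of -0.38 e on N9 at the transition state. For the methylene carbon it runs from a charge of -0.55 e on C8 at the reactant end of the path to a charge of -0.52 e on C8 at the transition state.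

How far have the bonds come at the transition state? The two bonds to silicon carry Si7-N9 with a bond order of 0.25 and Si7-C8 with a bond order of 0.26. The chain from C8 to N9 carries C8-C2 with a bond order of 1.35 and C2-N9 with a bond order of 2.30. Counted against the two ends of the path, Si7-N9 stands at 26% of its change in bond order, and Si7-C8 stands at 72% of its change in bond order. Si7-C8 is further along than Si7-N9 at the transition state. On average the two forming and breaking bonds stand at 49% of their change in bond order at the transition state. The blind forecast that the transition state would be central holds: this is a central transition state.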